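`CS[C:5](=[S:7])[O:4][CH2:9][CH2:3]c1ccoc1`

Three groups sit on C5 in the reaction as drawn, `CS[C:5](=[S:7])[O:4][CH2:9][CH2:3]c1ccoc1>>CS[C:5]([SH:7])=[O:4].c1cc([CH:3]=[CH2:9])co1`: a methylsulfanyl group, S7 on a double bond and O4 on a single bond. As drawn, from left to right, this step is a Chugaev elimination. The reactant, `CS[C:5](=[S:7])[O:4][CH2:9][CH2:3]c1ccoc1`, is a single molecule built around a two-carbon chain. O4 links C5 to C9, a methylene carbon, and C9 is bonded to C3, the second methylene carbon of that chain. C3 carries the furan ring through a ring carbon that is not bonded to the ring oxygen, and H3 is one of the two hydrogens on C3. S7 is bonded to C5 alone, and O4 bears no hydrogen. The furan ring and the methylsulfanyl group hold no bond that changes.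

The H3-C3 bond breaks and the H3-S7 bond forms. The C9-O4 bond breaks in the same step, and that cleavage parts the chain from the group on O4. C3-C9 rises to a double bond. O4-C5 rises to a double bond, and C5-S7 drops to a single bond. At the saddle point the reacting atoms H3, C3, C9, O4, C5 and S7 form a ring of six atoms.

Two molecules result. In `[CH2:9]=[CH:3]c1ccoc1` the furan ring now carries a vinyl group, with one hydrogen on C3 and a terminal methylene at C9. In `CS[C:5](=[O:4])[SH:7]` C5 bears the methylsulfanyl group, O4 as a carbonyl oxygen and S7 as a thiol sulfur that holds the former H3.

Counted from the reactant at its lowest located minimum; in this class one molecule passes through the saddle point; all at B3LYP-D3(BJ)/def2-SVP in the gas phase, the geometries and harmonic frequencies too. Zero-point energy is what a molecule's vibrations keep at absolute zero; a barrier takes in its change from starting point to saddle point. A correction of -5.0 kcal/mol leads from 38.9 kcal/mol in electronic energy to 33.9 kcal/mol with zero-point energy. 109 reactions of the class are counted: their median correction is -4.5 kcal/mol, and four of five run from -5.2 kcal/mol to -3.6 kcal/mol. What to try on a further reaction of the class: take off 4.5 kcal/mol, allow a margin of 0.9 kcal/mol; at least four cases in five stayed inside that. Here: 34.4 kcal/mol with the median correction, 33.9 kcal/mol by the calculation: 0.5 kcal/mol apart, inside the margin.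

How often such an estimate holds was counted on some computed cases of the class; for further cases it may hold less often.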